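`C[C:6](=O)[OH:7].O=[C:8](O)[NH2:3]`

Four bonds change in this step: C6-N3 forms, O7-C8 forms, C6-O7 breaks and C8-N3 breaks. The whole reaction is `C[C:6](=O)[OH:7].O=[C:8](O)[NH2:3]>>C[C:6](=O)[NH2:3].O=[C:8](O)[OH:7]`. In `C[C:6](=O)[OH:7]` the carbonyl carbon C6 carries a methyl group and the hydroxyl oxygen O7. In `O=[C:8](O)[NH2:3]` the carbonyl carbon C8 carries the amino nitrogen N3 and a hydroxyl group of its own. The two molecules exchange these substituents: N3 passes with both of its hydrogens from C8 to C6, and O7 passes with its hydrogen from C6 to C8. The products are `C[C:6](=O)[NH2:3]` and `O=[C:8](O)[OH:7]`. Every hydrogen stays on the atom that bears it in the reactants. At the saddle point the reacting atoms C6, O7, C8 and N3 form a ring of four atoms, each of them a partner in one bond that is made and in one that is given up.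

How high is the barrier of such an exchange, and what does the reaction energy come to? An energy needs a convention: the level is B3LYP-D3(BJ)/def2-SVP in the gas phase and the energies are given in electronic energy, unless something else is named; a barrier is counted from the separated molecules. The saddle point and the minima on both sides were optimised there, and the other levels are single points on those geometries. For the climb the calculation gives a barrier in electronic energy above the separated molecules at B3LYP-D3(BJ)/def2-SVP in the gas phase that comes to 51.9 kcal/mol. Between the two sides it gives a 4.0 kcal/mol reaction energy in electronic energy between the separate, relaxed molecules of the two sides at B3LYP-D3(BJ)/def2-SVP in the gas phase.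

How much do these two numbers move when the level is changed? The same functional and basis set, taken with the dispersion term left out, come next. Here the calculation gives a barrier in electronic energy above the separated molecules at B3LYP/def2-SVP//B3LYP-D3(BJ)/def2-SVP in the gas phase that comes to 57.1 kcal/mol. As for the correction itself, at B3LYP-D3(BJ)/def2-SVP, in electronic energy, the D3(BJ) dispersion term lowers the barrier, counted from the separated molecules, by 5.2 kcal/mol. For the two sides of the equation the calculation gives a 4.1 kcal/mol reaction energy in electronic energy between the separate, relaxed molecules of the two sides at B3LYP/def2-SVP//B3LYP-D3(BJ)/def2-SVP in the gas phase.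

The third level differs from the geometry's own in both functional and basis set. What does it make of the same four-membered saddle point? The calculation gives a barrier in electronic energy above the separated molecules at M06-2X/def2-TZVP//B3LYP-D3(BJ)/def2-SVP in the gas phase that comes to 57.3 kcal/mol. For the exchange as a whole it gives a 4.1 kcal/mol reaction energy in electronic energy between the separate, relaxed molecules of the two sides at M06-2X/def2-TZVP//B3LYP-D3(BJ)/def2-SVP in the gas phase. As for the barrier's shift, set against B3LYP-D3(BJ)/def2-SVP, M06-2X/def2-TZVP//B3LYP-D3(BJ)/def2-SVP raises the barrier, counted from the separated molecules, by 5.5 kcal/mol, both in electronic energy in the gas phase.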